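`C[Si](C)(C)Oc1cccc[c:6]1[N+:7]#[C-:9]`

C6-C9 is the bond to be made and C6-N7 the bond to be broken in the reaction `C[Si](C)(C)Oc1cccc[c:6]1[N+:7]#[C-:9]>>C[Si](C)(C)Oc1cccc[c:6]1[C:9]#[N:7]`. As drawn, from left to right, this step is a rearrangement of an isocyanide to a nitrile.

The reactant, `[C-:9]#[N+:7][c:6]1ccccc1O[Si](C)(C)C`, is a benzene ring with two substituents on neighbouring ring carbons. One of these carbons is C6, which carries the isocyano group through N7. Within that group, N7 is bonded to C6 and to C9 and bears a formal positive charge. C9 is terminal, is bonded to N7 alone and bears a formal negative charge. N7 and C9 are joined by a triple bond. The two formal charges cancel, and the molecule as a whole is neutral.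

The other substituted ring carbon, the neighbour of C6, bears an oxygen atom, and that oxygen links the ring to a silicon atom with three methyl groups, which makes the substituent a trimethylsilyloxy group. The remaining four ring carbons each bear a hydrogen atom. C6 itself bears no hydrogen: its bonds go to its two ring neighbours and to N7. C6 exchanges one partner for another in this step, and the two partners are already bonded to each other in the reactant.

The product, `C[Si](C)(C)Oc1cccc[c:6]1[C:9]#[N:7]`, has C6-C9 as its new bond. C6 now bears C9, and N7 is the terminal atom of a cyano group, triply bonded to C9. The product carries no formal charge. The six-membered ring and the trimethylsilyloxy group stand in the product as drawn in the reactant.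

The geometries come from B3LYP-D3(BJ)/def2-SVP; the barriers, electronic energies in the gas phase, count from the reactant at its lowest located minimum. This step's barrier is 41.0 kcal/mol at B3LYP-D3(BJ)/def2-SVP and 38.9 kcal/mol at B3LYP-D3(BJ)/def2-TZVP: it moves by -2.1 kcal/mol. Among the 192 steps of its class computed alike the median move is -2.8 kcal/mol; between -3.4 kcal/mol and -2.5 kcal/mol lie eight of ten: this step lies over the upper end of that span. What to allow for on a next step of this class computed alike: 0.6 kcal/mol around the barrier at B3LYP-D3(BJ)/def2-SVP with the class's median added, as in eight of ten or more of these steps. Held against this step: the sum, 38.2 kcal/mol, lies 0.7 kcal/mol from the barrier at B3LYP-D3(BJ)/def2-TZVP, 38.9 kcal/mol: outside the allowance.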